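The azide `C[Si](C)(C)[N:5]=[N+:7]=[N-:2]` carries a trimethylsilyl group on N5, and the azide `N#CC[N:5]=[N+:7]=[N-:2]` carries a cyanomethyl group on the same atom. In the trimethylsilyl azide silicon is bonded to N5; in the cyanomethyl azide a methylene carbon stands between N5 and the cyano group. Both azides meet the same alkyne, `[CH:8]#[C:9]c1ncco1`, whose terminal carbon C8 bears hydrogen and whose internal carbon C9 bears the oxazole ring. The trimethylsilyl reaction, drawn in full, is `C[Si](C)(C)[N:5]=[N+:7]=[N-:2].c1coc([C:9]#[CH:8])n1>>C[Si](C)(C)[n:5]1[n:7][n:2][c:9](-c2ncco2)[cH:8]1`. Two bonds form, N5-C8 and N2-C9, and the reacting atoms make a ring of five atoms at the transition state. The group that varies sits on N5, an atom that gains a bond.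

The forecaster reasoned that the cyano group would pull electron density out of the azide and lower both of its frontier orbitals. It reasoned that such a dipole would bend toward the transition-state geometry with less effort. The forecaster assumed that silicon would push density into the azide and raise its orbitals. It judged that this push would help only with a strong acceptor, and that an oxazolyl alkyne would not be one. The trimethylsilyl group was expected to add a cost beside the forming N5-C8 bond. The forecaster concluded that the cyanomethyl member would have the lower barrier by a margin that it estimated in advance.

In what follows, energies are given in electronic energy at ωB97M-V/def2-TZVP//B3LYP-D3(BJ)/def2-SVP in the gas phase and a barrier is counted from the separated molecules, unless something else is named. On the direction of the effect, the blind forecast that the cyanomethyl member would have the lower barrier holds: the barrier in electronic energy above the separated molecules at ωB97M-V/def2-TZVP//B3LYP-D3(BJ)/def2-SVP in the gas phase for the cyanomethyl member, 19.5 kcal/mol, is lower than that for the trimethylsilyl member, 20.7 kcal/mol. The blind forecast of 1.5 kcal/mol for the gap by which the cyanomethyl member would lie below the other, both barriers taken in electronic energy above the separated molecules at ωB97M-V/def2-TZVP//B3LYP-D3(BJ)/def2-SVP in the gas phase, came out 0.3 kcal/mol too large, which counts as a hit. In the calculation, the barrier in electronic energy above the separated molecules at ωB97M-V/def2-TZVP//B3LYP-D3(BJ)/def2-SVP in the gas phase of the trimethylsilyl member lies 1.2 kcal/mol above that of the cyanomethyl member. The barrier in electronic energy above the separated molecules at B3LYP-D3(BJ)/def2-SVP in the gas phase for the cyanomethyl member, 14.1 kcal/mol, is lower than that for the trimethylsilyl member, 15.8 kcal/mol.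

The two transition states come next. By bond order is meant the Wiberg bond order in the IAO basis, by charge the IAO charge, at B3LYP-D3(BJ)/def2-SVP. The transition state is early in both members. With the group on N5, attention goes to N5-C8 and then to N2-C9 at the other end of the azide. N5-C8 and N2-C9 are about equally far along at the transition state of the cyanomethyl member, and at the transition state of the trimethylsilyl member, N5-C8 and N2-C9 are about equally far along. The two members are about the same in the share of its change in bond order that N5-C8 has made, the share of its change in bond order that N2-C9 has made, the charge on C8 and the charge on C9, all at the transition state.

The step ends in a triazole ring, `C[Si](C)(C)n1cc(-c2ncco2)nn1` for the trimethylsilyl member and `N#CCn1cc(-c2ncco2)nn1` for the cyanomethyl member. For these end points, the reaction energy in electronic energy between the separate, relaxed molecules of the two sides at ωB97M-V/def2-TZVP//B3LYP-D3(BJ)/def2-SVP in the gas phase for the trimethylsilyl member, -71.7 kcal/mol, is higher than that for the cyanomethyl member, -76.7 kcal/mol.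

The azide nitrogens at the two ends remain to be compared. At the atom that bears the group, the charge on N5 at the transition state of the cyanomethyl member, -0.20 e, is more positive than that at the transition state of the trimethylsilyl member, -0.43 e. At the opposite end of the azide, the charge on N2 at the transition state of the trimethylsilyl member, -0.16 e, is more negative than that at the transition state of the cyanomethyl member, -0.11 e. Which charge goes with the lower barrier in this pair?

In this pair the lower barrier in electronic energy above the separated molecules at ωB97M-V/def2-TZVP//B3LYP-D3(BJ)/def2-SVP in the gas phase goes with the less negative charge on N2 at the transition state.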